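`COC(=O)[C:1]1=[C:3](C(=O)OC)[N:8](C)[C:9](=[O:10])[C:5]1=[O:4]`

Which bonds change in this step, and what barrier does it carry?

Ester groups sit on C1 and C3, a methyl group sits on N8, and the oxygens O4 and O10 are double-bonded to C5 and C9 in the reaction as drawn: `COC(=O)[C:1]1=[C:3](C(=O)OC)[N:8](C)[C:9](=[O:10])[C:5]1=[O:4]>>COC(=O)[C:1](/[C:3](C(=O)OC)=[N:8]/C)=[C:5]=[O:4].[C-:9]#[O+:10]`. As drawn, from left to right, this step is a loss of carbon monoxide from a pyrrole-2,3-dione to an imidoylketene.

The reactant `COC(=O)[C:1]1=[C:3](C(=O)OC)[N:8](C)[C:9](=[O:10])[C:5]1=[O:4]` is a five-membered ring of C1, C3, N8, C9 and C5, with a double bond between C1 and C3. Every ring atom carries a group or an oxygen, and none bears hydrogen. N8 is bonded to C3, to C9 and to its methyl carbon. C9 lies between N8 and C5, and the two carbonyl carbons of the ring are directly bonded: C9 is the amide carbon on nitrogen, and C5 is the ketone carbon on C1.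

Two bonds break, N8-C9 and C9-C5, and both end at C9. No bond forms between atoms that are apart in the reactant; every other change is one of order. C9 leaves the ring with O10 and nothing else, as carbon monoxide `[C-:9]#[O+:10]`, in which C9-O10 rises to a triple bond, with a formal negative charge on C9 and a formal positive charge on O10. The four remaining ring atoms become an open chain in `C/[N:8]=[C:3](\C(=O)OC)[C:1](=[C:5]=[O:4])C(=O)OC`: N8-C3 rises to a double bond, C5-C1 rises to a double bond, and C1-C3 drops to a single bond. C5-O4 is drawn double on both sides of the arrow, and C5 now bears two double bonds, to C1 and to O4, as the new ketene unit.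

Gas phase, electronic energies, barriers from the reactant at its lowest located minimum; the geometries come from B3LYP-D3(BJ)/def2-SVP. The barrier of this step: 42.5 kcal/mol at B3LYP-D3(BJ)/def2-SVP; 39.8 kcal/mol at ωB97M-V/def2-TZVP; the move, -2.7 kcal/mol. The 84 steps of its class computed alike show -2.6 kcal/mol in the median for that change, eight of ten between -3.9 kcal/mol and -1.6 kcal/mol: this step lies inside that span. What to allow for on a next step of this class computed alike: 1.3 kcal/mol around the barrier at B3LYP-D3(BJ)/def2-SVP with the class's median added, as in eight of ten or more of these steps. For this step the sum is 39.9 kcal/mol and the barrier at ωB97M-V/def2-TZVP 39.8 kcal/mol: 0.1 kcal/mol apart, within the allowance.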